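Start with what sits on the reacting atoms. In `CCC(=O)[N-:2][N+:4](C)=[CH2:8]` the nitrogen N2 carries a propanoyl group and a formal negative charge, its neighbour N4 carries a methyl group and a formal positive charge, and N4 is double-bonded to the methylene carbon C8. In `c1coc([C:3]#[CH:9])c1` the triple bond joins C3, which carries the furan ring, to C9, which carries one hydrogen. The ends N2 and C8 of the one molecule can meet the two alkyne carbons of the other in two ways, and each way closes a ring through N4.

One way is the substituted carbon at nitrogen path, `CCC(=O)[N-:2][N+:4](C)=[CH2:8].c1coc([C:3]#[CH:9])c1>>CCC(=O)[N:2]1[N:4](C)[CH2:8][CH:9]=[C:3]1c1ccco1`. Here C8-C9 forms and N2-C3 forms, and the furan-bearing carbon ends up bonded to the acylated nitrogen. The other way is the substituted carbon at carbon path, `CCC(=O)[N-:2][N+:4](C)=[CH2:8].c1coc([C:3]#[CH:9])c1>>CCC(=O)[N:2]1[N:4](C)[CH2:8][C:3](c2ccco2)=[CH:9]1`. Here C8-C3 forms and N2-C9 forms, and the furan-bearing carbon ends up bonded to the methylene carbon. On both paths C8-N4 drops to a single bond and C3-C9 drops to a double bond. The products, `CCC(=O)N1C(c2ccco2)=CCN1C` and `CCC(=O)N1C=C(c2ccco2)CN1C`, are neutral rings with no formal charges left.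

Working from the drawings alone, the forecaster reasoned that the carbonyl group would drain the lone pair on N2, and so mistook C8 for the more nucleophilic end, which in an azomethine imine like this one is the terminal nitrogen, N2. It thought that the acyl group would also make N2 the harder end to reach. It argued that the furan ring would polarize the triple bond and leave C9 as the more electrophilic and more accessible carbon. From its mistaken premise about C8, the forecaster judged that the best match would pair C8 with C9 and N2 with C3. On the same premise, the forecaster argued that the rival pairing would put the polarity the wrong way round. The forecaster expected that the substituted carbon at nitrogen path would have the lower barrier, with polarity and group size pointing the same way. It guessed a size for the gap as well.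

From here on, energies are given in electronic energy at ωB97M-V/def2-TZVP//B3LYP-D3(BJ)/def2-SVP in the gas phase and a barrier is counted from the separated molecules, unless something else is named. On the two barriers, the blind forecast that the substituted carbon at nitrogen path would have the lower barrier does not hold: the barrier in electronic energy above the separated molecules at ωB97M-V/def2-TZVP//B3LYP-D3(BJ)/def2-SVP in the gas phase on the substituted carbon at carbon path, 7.9 kcal/mol, is lower than that on the substituted carbon at nitrogen path, 12.1 kcal/mol. The blind forecast of 2.5 kcal/mol for the gap by which the substituted carbon at nitrogen path would lie below the other, both barriers taken in electronic energy above the separated molecules at ωB97M-V/def2-TZVP//B3LYP-D3(BJ)/def2-SVP in the gas phase, came out 6.7 kcal/mol too large.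

Side by side, the barrier in electronic energy above the separated molecules at ωB97M-V/def2-TZVP//B3LYP-D3(BJ)/def2-SVP in the gas phase of the substituted carbon at nitrogen path lies 4.2 kcal/mol above that of the substituted carbon at carbon path. The substituted carbon at carbon path is favoured over the substituted carbon at nitrogen path, of the paths computed.

What separates the two saddle points? For these structures, by bond order is meant the Wiberg bond order in the IAO basis, by charge the IAO charge, at B3LYP-D3(BJ)/def2-SVP. The transition state is early in both paths. The two paths are about the same in the mean share of their change in bond order that the two forming bonds have made and the charge on C8, all at the transition state.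

The paths part company over the balance between the two new bonds. The synchronicity at the transition state of the substituted carbon at nitrogen path, 0.58, is smaller than that at the transition state of the substituted carbon at carbon path, 0.87. Within the substituted carbon at nitrogen path, at the transition state of the substituted carbon at nitrogen path, N2-C3 is less advanced than C8-C9.

Next, the atoms that meet. At the acylated nitrogen, the charge on N2 at the transition state of the substituted carbon at nitrogen path, -0.35 e, is more negative than that at the transition state of the substituted carbon at carbon path, -0.32 e. The alkyne end of the substituted carbon at nitrogen path shows C9 with a charge of -0.22 e at the transition state of the substituted carbon at nitrogen path and C3 with a charge of -0.01 e. On the substituted carbon at carbon path, the same two atoms are C9 with a charge of -0.19 e at the transition state of the substituted carbon at carbon path and C3 with a charge of -0.10 e.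

Now the two rings at the end of the paths. The reaction energy in electronic energy between the separate, relaxed molecules of the two sides at ωB97M-V/def2-TZVP//B3LYP-D3(BJ)/def2-SVP in the gas phase on the substituted carbon at nitrogen path, -63.4 kcal/mol, is higher than that on the substituted carbon at carbon path, -66.9 kcal/mol. One more pair of barriers remains for comparison with the gap above: the barrier in electronic energy above the separated molecules at B3LYP-D3(BJ)/def2-SVP in the gas phase on the substituted carbon at nitrogen path, 5.8 kcal/mol, is higher than that on the substituted carbon at carbon path, 4.1 kcal/mol.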